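Notes on what sits at the reacting atoms, as drawn: `CC[C:6]#[N+:3][CH2-:7].C[C:8](C)=[CH:2]OC(F)(F)F>>CC[C:6]1=[N:3][CH2:7][C@@H:2](OC(F)(F)F)[C:8]1(C)C`. As drawn, from left to right, this step is a 1,3-dipolar cycloaddition of a nitrile ylide to an alkene. The nitrile ylide is a chain of three atoms: C6, N3, C7. C6 carries an ethyl group and is triple-bonded to N3, which bears a formal plus charge. C7 is a methylene end with two hydrogens and the formal minus charge. The alkene partner has three substituents on its double bond. C8 carries two methyl groups and no hydrogen. C2, at the other end of that double bond, carries one hydrogen and a trifluoromethoxy group, attached through oxygen. Two bonds form: C6-C8 joins the ethyl-bearing end of the chain to the dimethyl carbon, and C7-C2 joins the methylene end to the oxygen-bearing carbon. C8-C2 drops to a single bond. The carbon-nitrogen triple bond is drawn as a double bond in the product, and both formal charges are gone there. The product is a five-membered ring with one nitrogen in it. C2 is a stereocentre in the product, drawn with one configuration, and C8 has four carbon neighbours: C6, C2 and the two methyls. A solvent model enters by single points alone, on the geometries optimised in the gas phase; barriers are told in electronic energy, at B3LYP-D3(BJ)/def2-SVP; barriers are heights above the separated molecules. In the gas phase this step's barrier is 5.6 kcal/mol; in a conductor-like polarizable continuum model of toluene it is 6.6 kcal/mol: a change of +1.0 kcal/mol. Looking at all 166 counted steps of this class, this change of medium moves the barrier by +1.0 kcal/mol in the median; +0.5 kcal/mol to +1.5 kcal/mol covers eight of ten steps; this step belongs to those counted and lies within that span. Where a further step of this class comes in, the class's rule gives that step's barrier in the conductor-like model of toluene as the one in the gas phase plus 1.0 kcal/mol; the margin on that is 0.5 kcal/mol, the farthest that the span runs from its median; such a margin leaves the continuum model's own error aside. Put to this step, the rule gives 5.6 kcal/mol plus 1.0 kcal/mol, or 6.6 kcal/mol: to the tenth the barrier computed in the conductor-like model of toluene; with nothing added the gap would be 1.0 kcal/mol.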